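Look at the two ketones as drawn, `O=C(c1ccccc1Cl)C(F)F` and `O=C(c1ccncc1)C(F)F`. Each carries a difluoromethyl group on its carbonyl carbon, and each has a ring on that same carbon: a 2-chlorophenyl group in one, a 4-pyridyl group in the other. That ring is the one change. The partner in both is ethanol, `CCO`, and the 2-chlorophenyl reaction is drawn as `C[CH2:4][OH:7].FC(F)[C:6](c1ccccc1Cl)=[O:2]>>C[CH:4]=[O:7].FC(F)[C@H:6](c1ccccc1Cl)[OH:2]`. The carbonyl carbon is C6 and its oxygen is O2. H4 moves from C4 to C6, and H7 moves from O7 to O2. The H4-C6 and H7-O2 bonds form, the H4-C4 and O7-H7 bonds break, C4-O7 rises to a double bond and C6-O2 drops to a single bond. The varied group sits directly on C6, an atom that gains a bond.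

The forecaster reasoned that the barrier would depend on how well each ring draws electron density from C6. It expected the 4-pyridyl nitrogen to pull harder than the single chlorine of the other ring. The forecaster concluded that the 4-pyridyl member would have the lower barrier. It also guessed a size for that gap.

Unless the sentence names something else, read every energy as electronic energy at ωB97M-V/def2-TZVP on geometries from B3LYP-D3(BJ)/def2-SVP in the gas phase and every barrier as measured from the separated molecules. On the direction of the gap, the blind forecast that the 4-pyridyl member would have the lower barrier does not hold: the barrier in electronic energy above the separated molecules at ωB97M-V/def2-TZVP//B3LYP-D3(BJ)/def2-SVP in the gas phase for the 4-pyridyl member, 25.9 kcal/mol, is higher than that for the 2-chlorophenyl member, 23.5 kcal/mol. The blind forecast of 1.5 kcal/mol for the gap by which the 4-pyridyl member would lie below the other, both barriers taken in electronic energy above the separated molecules at ωB97M-V/def2-TZVP//B3LYP-D3(BJ)/def2-SVP in the gas phase, came out 3.9 kcal/mol too large. In the calculation, the barrier in electronic energy above the separated molecules at ωB97M-V/def2-TZVP//B3LYP-D3(BJ)/def2-SVP in the gas phase of the 4-pyridyl member lies 2.4 kcal/mol above that of the 2-chlorophenyl member.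

Now to the transition states. The 2-chlorophenyl member has H4-C6 at 1.33 Å and H7-O2 at 1.26 Å and H4-C4 at 1.36 Å and O7-H7 at 1.13 Å at the transition state of the 2-chlorophenyl member. The 4-pyridyl member has H4-C6 at 1.33 Å and H7-O2 at 1.23 Å and H4-C4 at 1.35 Å and O7-H7 at 1.16 Å at the transition state of the 4-pyridyl member. The bond orders are of Wiberg's kind, in the IAO basis, at B3LYP-D3(BJ)/def2-SVP. Setting the two side by side, the two members are about the same in the H4-C6 distance, the H4-C4 distance, the O7-H7 distance, the share of its change in bond order that H4-C6 has made, the share of its change in bond order that H7-O2 has made, the share of its change in bond order that H4-C4 has made and the share of its change in bond order that O7-H7 has made, all at the transition state. That list leaves out the H7-O2 distance.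

Within each member, take the hydrogen that travels between the two carbons. Here H4-C4 and H4-C6 are about equally far along at the transition state of the 2-chlorophenyl member, and at the transition state of the 4-pyridyl member, H4-C4 and H4-C6 are about equally far along. For the hydrogen that travels between the two oxygens, H7-O2 and O7-H7 are about equally far along at the transition state of the 2-chlorophenyl member, and H7-O2 and O7-H7 are about equally far along at the transition state of the 4-pyridyl member. Across the two hydrogens, H4-C6 and O7-H7 are about equally far along at the transition state of the 4-pyridyl member. As for the position on the path, the transition state is central in both members.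

Next, where the step ends: the reaction energy in electronic energy between the separate, relaxed molecules of the two sides at ωB97M-V/def2-TZVP//B3LYP-D3(BJ)/def2-SVP in the gas phase for the 2-chlorophenyl member, -7.3 kcal/mol, is lower than that for the 4-pyridyl member, -4.6 kcal/mol. A second pair of barriers closes the comparison: the barrier in electronic energy above the separated molecules at B3LYP-D3(BJ)/def2-SVP in the gas phase for the 4-pyridyl member, 16.9 kcal/mol, is higher than that for the 2-chlorophenyl member, 14.0 kcal/mol.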